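`Fc1cccc([C:2]([C:7]2=[C:1]([CH3:4])CCC2)=[O:8])c1>>Fc1cccc(/[C:2](=[C:7]2\CCC[C:1]2=[CH2:4])[OH:8])c1`

`N#C[C:2]([C:7]1=[C:1]([CH3:4])CCC1)=[O:8]>>N#C/[C:2](=[C:7]1\CCC[C:1]1=[CH2:4])[OH:8]`

Each of the two reactions drawn here, read from left to right, is a [1,5] sigmatropic shift of hydrogen from a methyl group, cis to the carbonyl group, to the oxygen of an enone or enal, giving a dienol.

The two reactants differ at a single place, the group on C2: the 3-fluorophenyl member carries a benzene ring there, with fluorine meta to the link, and the cyano member carries a cyano group, joined through its carbon. Everything else in the drawings is shared. In each reactant a five-membered carbon ring holds a double bond between C1 and C7; C1 bears the methyl carbon C4, and C7 bears the carbonyl carbon C2, with O8 as the carbonyl oxygen. The atoms C4, C1, C7, C2 and O8 form the reacting chain, and the three ring methylene carbons stand outside it. In both reactions H4-O8 forms and H4-C4 breaks. C4-C1 rises to a double bond, C1-C7 drops to a single bond, C7-C2 rises to a double bond, and C2-O8 drops to a single bond. The changed group stands directly on C2, an atom of the reacting chain: as drawn, C2 forms and breaks no bond, while its links to C7 and O8 both change order. In each product, C4 is a terminal methylene carbon on C1, C7 is double-bonded to C2, and C2 bears the hydroxyl group along with the 3-fluorophenyl or cyano group.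

Both levels use one set of geometries, optimised at B3LYP-D3(BJ)/def2-SVP; the two barriers have the same kind of zero: the reactant at its lowest located minimum; at 1.0 kcal/mol or less a gap counts as too close to call; the kind of energy and the medium stay the same throughout: electronic energy, in the gas phase. The 3-fluorophenyl member comes to a barrier of 31.1 kcal/mol at M06-2X/def2-TZVP, the cyano member to one of 30.0 kcal/mol; the cyano member's is the lower by 1.1 kcal/mol. At ωB97M-V/def2-TZVP the barrier is 31.8 kcal/mol for the 3-fluorophenyl member and 30.9 kcal/mol for the cyano member; at 0.9 kcal/mol apart the two are too close to call. The 3-fluorophenyl member's barrier moves by +0.7 kcal/mol from M06-2X/def2-TZVP to ωB97M-V/def2-TZVP, the cyano member's by +0.9 kcal/mol; the cyano member's barrier less the 3-fluorophenyl member's makes a gap of -1.1 kcal/mol before the change and of -0.9 kcal/mol after, a move of 0.2 kcal/mol. With 148 pairs of 120 reactions of this class counted, barriers move by 0.6 kcal/mol in the median, gaps by 0.2 kcal/mol, each taken without its sign; in eight of ten pairs the gap moves by 0.3 kcal/mol at most; the order that is called at M06-2X/def2-TZVP, in 50 pairs, stands at ωB97M-V/def2-TZVP in 43, is turned round in none and is too close to call in 7; this pair is among those counted. For a further pair of this class, what the gap is at M06-2X/def2-TZVP serves as the estimate at ωB97M-V/def2-TZVP, and eight of ten stay within 0.3 kcal/mol of that; a single barrier is another matter: its median move, 0.6 kcal/mol, is at least twice the gap's, 0.2 kcal/mol; none of these numbers says how accurate either level is. Here the gap moves by 0.2 kcal/mol, which is within the allowance of 0.3 kcal/mol; the pair's order, called at M06-2X/def2-TZVP, comes too close to call at ωB97M-V/def2-TZVP.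

How often such an estimate holds was counted on some computed cases of the class; for further cases it may hold less often.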